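Which bond moves first when these two molecules meet? We put the step on the board as drawn: `c1cc([C:3]#[C:8][CH2:9][B:7]2OCCO2)co1.FC[CH:5]=[O:6]>>FC[C@@H:5]([C:3](c1ccoc1)=[C:8]=[CH2:9])[O:6][B:7]1OCCO1`. As drawn, from left to right, this step is a propargylboration of an aldehyde, in which the far end of the triple bond takes the carbonyl carbon over a ring of six. Partner A is `[C:8](#[C:3]c1ccoc1)[CH2:9][B:7]1OCCO1`, which bears C3, B7, C8 and C9, and partner B is `[O:6]=[CH:5]CF`, which bears C5 and O6.

Let us read the structures before anything else. In partner A, C3 and C8 share the triple bond, C3 carries a furan ring, and C9 is a methylene carbon between C8 and B7. B7 sits in a five-membered ring with two oxygens. In partner B, C5 is the carbonyl carbon, O6 is its oxygen, and the carbon beside C5 bears fluorine. Two bonds have to form, C3-C5 and B7-O6, and one has to break, C9-B7. In the same step C8-C9 rises to a double bond, C3-C8 drops to a double bond and O6-C5 drops to a single bond. That gives us our questions. Does the boron-oxygen bond get going ahead of the new carbon-carbon bond? Does the carbon-boron bond leave in concert with one of them? Which partner hands over electrons, and what does each pay to bend into shape?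

We go to the saddle point, where the reacting atoms form a ring of six. The optimised structure has lengths of 2.15 Å for C3-C5 and 1.50 Å for B7-O6 and 1.78 Å for C9-B7 at the transition state. To put a scale on those lengths, we turn to bond orders: the charges are IAO charges and the bond orders are of Wiberg's kind, in the IAO basis, at B3LYP-D3(BJ)/def2-SVP. On that scale, B7-O6 has covered 67% of the way to its product bond order at the transition state. For the other two bonds, C3-C5 has covered 35% of the way to its product bond order, and C9-B7 has covered 35% of the way to its product bond order. Along the path C3-C5 lags behind B7-O6, and along the path C3-C5 and C9-B7 change together. This is a central transition state, and the path has a single stage.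

Which way does charge flow between the partners? Partner B has given up 0.06 e of charge at the transition state, and partner A has taken up 0.06 e of charge at the transition state.

That leaves the energies. We fix the convention for them: here the level is ωB97M-V/def2-TZVP//B3LYP-D3(BJ)/def2-SVP in the gas phase, energies are told in electronic energy and a barrier is measured from the separated molecules, save where something else is named. What does the bending cost? The electronic distortion energy of partner A at B3LYP-D3(BJ)/def2-SVP in the gas phase, 47.6 kcal/mol, is larger than that of partner B, 13.7 kcal/mol. Once bent, the two partners meet with an electronic interaction energy of -61.8 kcal/mol between the two distorted partners at the transition state at B3LYP-D3(BJ)/def2-SVP in the gas phase. How high is the climb, then? The calculation gives a barrier of 5.2 kcal/mol at ωB97M-V/def2-TZVP//B3LYP-D3(BJ)/def2-SVP in the gas phase, in electronic energy, above the separated molecules. And where does the step end? We arrive at a -44.3 kcal/mol reaction energy at ωB97M-V/def2-TZVP//B3LYP-D3(BJ)/def2-SVP in the gas phase, in electronic energy, between the separate, relaxed molecules of the two sides.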